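Which bonds have to be made and broken on the way through `C[C:2]#[N+:4][CH2-:7].C[C:6](Oc1ccccc1)=[CH2:8]>>C[C:2]1=[N:4][CH2:7][C@:6](C)(Oc2ccccc2)[CH2:8]1`?

Two bonds have to be made, C2-C8 and C7-C6, and no atom leaves its partner: nothing is broken outright, and C8-C6 drops to a single bond.

The step drawn here, read from left to right, is a 1,3-dipolar cycloaddition of a nitrile ylide to an alkene.

Take the ylide atom by atom. A methyl group sits on C2, C2 is triple-bonded to N4, and N4 is joined to the methylene end C7. As drawn, N4 carries a formal plus charge and C7 a formal minus charge. The alkene partner has its double bond between C6 and C8. C8 is a methylene end, and C6 carries a methyl group and a phenoxy group, attached through its oxygen.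

The product is drawn neutral, with no formal charges. Its new ring is five-membered and holds one nitrogen and four carbons. C2-C8 joins the methyl-bearing carbon of the ylide to the methylene end of the alkene, and C7-C6 joins the methylene end of the ylide to the carbon with the phenoxy group. Between C2 and N4 the product has a double bond, where the ylide has a triple bond. C6 is a stereocentre, drawn with one defined configuration.

All energies are electronic energies in the gas phase; each reaction energy is taken between the separate, relaxed molecules of the two sides; only the level of the energy changes: the geometries are those of B3LYP-D3(BJ)/def2-SVP.

At M06-2X/def2-TZVP this step's reaction energy is -70.6 kcal/mol; at ωB97M-V/def2-TZVP it is -74.4 kcal/mol; the shift is -3.8 kcal/mol.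

In this class, with 262 steps counted, shifts run from -4.3 kcal/mol to -3.4 kcal/mol in eight cases of ten, with a median of -3.8 kcal/mol; this step, one of those counted, lies inside that span.

For a further step in this class, take 3.8 kcal/mol off its reaction energy at M06-2X/def2-TZVP to estimate the one at ωB97M-V/def2-TZVP; the margin is 0.5 kcal/mol, as far as that span reaches from the median; what the margin covers is the shift's spread among the counted steps, not the error of either level.

Worked on this step, -70.6 kcal/mol less 3.8 kcal/mol makes -74.4 kcal/mol: the value at ωB97M-V/def2-TZVP, to the tenth.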